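`C/[CH:6]=[CH:2]/[CH:8]=[CH2:7].O=[N+]([O-])[C:4]#[C:3]C(F)(F)F>>C[C@H:6]1[CH:2]=[CH:8][CH2:7][C:3](C(F)(F)F)=[C:4]1[N+](=O)[O-]`

`N#C/[CH:6]=[CH:2]/[CH:8]=[CH2:7].O=[N+]([O-])[C:4]#[C:3]C(F)(F)F>>N#C[C@@H:6]1[CH:2]=[CH:8][CH2:7][C:3](C(F)(F)F)=[C:4]1[N+](=O)[O-]`

As drawn, from left to right, either reaction is a Diels-Alder reaction with an alkyne as the dienophile.

The two structures differ at a single position: the group on C6 is methyl in the methyl member and cyano in the cyano member. The rest of the drawing is common to both reactions. One molecule is an open-chain conjugated diene, with the double bonds C6-C2 and C8-C7 joined through the single bond C8-C2. C7 is its unsubstituted methylene end, and C6 is the end that bears the changed group. The other molecule is an alkyne with the triple bond C3-C4, a trifluoromethyl group on C3 and a nitro group on C4.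

Two bonds form, C7-C3 and C6-C4, and no bond breaks as drawn. C6-C2 and C7-C8 each drop to a single bond, C8-C2 rises to a double bond, and C3-C4 becomes a double bond. The changed group stands directly on a reacting atom: C6 gains a new bond, to the carbon that carries the nitro group.

Each product is a six-membered carbon ring, read round as C6, C2, C8, C7, C3, C4, with double bonds at C8-C2 and C3-C4. In it, C7 is a methylene group between C8 and C3, and C6 is a stereocentre bearing a hydrogen and the methyl or cyano group.

The barriers are given in electronic energy, in the gas phase; a gap is called only where it is larger than 1.0 kcal/mol; no structure is optimised anew for either level: the geometries are those of B3LYP-D3(BJ)/def2-SVP; either member's barrier starts from the separated molecules.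

At M06-2X/def2-TZVP one finds a barrier of 5.5 kcal/mol for the methyl member and of 12.6 kcal/mol for the cyano member; the gap is 7.1 kcal/mol, and the lower barrier is the methyl member's.

The barriers at ωB97M-V/def2-TZVP are 6.7 kcal/mol for the methyl member and 12.9 kcal/mol for the cyano member; the methyl member's is the lower by 6.2 kcal/mol.

With the change of level the methyl member's barrier moves by +1.2 kcal/mol and the cyano member's by +0.3 kcal/mol; the gap, the cyano member's barrier less the methyl member's, goes from +7.1 kcal/mol to +6.2 kcal/mol: a move of 0.9 kcal/mol.

Taking the counted pairs of the class together, 248 pairs of 278 reactions, the median size of a barrier's move is 0.4 kcal/mol, that of a gap's move 0.2 kcal/mol; 0.4 kcal/mol or less is the move of eight gaps in ten; taken over the 150 pairs whose gap is called at M06-2X/def2-TZVP: the same order at ωB97M-V/def2-TZVP in 142, the other order in none, too close to call in 8; this pair is among those counted.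

With a further pair of the class in view, take the gap at M06-2X/def2-TZVP as the estimate of the gap at ωB97M-V/def2-TZVP, usually to within 0.4 kcal/mol; the barriers themselves move at least twice as far: 0.4 kcal/mol in the median against 0.2 kcal/mol; how true either level is lies outside these numbers.

Here the gap moves by 0.9 kcal/mol, which is beyond the allowance of 0.4 kcal/mol; the methyl member has the lower barrier at M06-2X/def2-TZVP and at ωB97M-V/def2-TZVP alike: the order holds.

How often such an estimate holds was counted on some computed cases of the class; for further cases it may hold less often.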